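`C=C/[CH:4]=[CH:9]\[CH:6]=[CH:3]/[CH2:2]OC(F)(F)F>>C=C[CH2:4]/[CH:9]=[CH:6]\[CH:3]=[CH:2]\OC(F)(F)F`

`C=C/[CH:4]=[CH:9]\[CH:6]=[CH:3]/[CH2:2]C1CCC1>>C=C[CH2:4]/[CH:9]=[CH:6]\[CH:3]=[CH:2]\C1CCC1`

As drawn, from left to right, either reaction is a [1,5]-sigmatropic hydrogen shift.

One thing differs between the two drawings: the group on C2. In the trifluoromethoxy member that group is an oxygen bonded to C2, and the oxygen carries a carbon with three fluorines on it. In the cyclobutyl member it is a four-membered carbon ring, bonded to C2 through one ring carbon. The rest of the drawing is shared, and these notes treat both reactions at once from here.

Each reactant is an open chain of seven carbons with three conjugated double bonds. A vinyl end sits on C4, the next double bonds are C4-C9 and C3-C6, and the chain stops at C2, a saturated carbon holding H2 and the varied group. H2-C2 breaks and H2-C4 forms. C2-C3 and C6-C9 each rise to a double bond, while C3-C6 and C9-C4 each drop to a single bond. The vinyl end stays as drawn.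

The varied group is therefore right on a reacting atom: C2 is the carbon whose bond to H2 breaks.

Each product has C4 as a saturated carbon between the vinyl end and a new conjugated pair of double bonds, C9-C6 and C3-C2, with the varied group still on C2.

No lower barrier is named where the two lie within 1.0 kcal/mol; a barrier means, for both members, the height above the reactant at its lowest located minimum; no structure is optimised anew for either level: the geometries are those of B3LYP-D3(BJ)/def2-SVP; the barriers are given in electronic energy, in the gas phase.

At M06-2X/def2-TZVP the barrier is 39.5 kcal/mol for the trifluoromethoxy member and 42.5 kcal/mol for the cyclobutyl member: the trifluoromethoxy member has the lower barrier, by 3.0 kcal/mol.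

The trifluoromethoxy member's barrier stands at 38.8 kcal/mol and the cyclobutyl member's at 41.9 kcal/mol at ωB97M-V/def2-TZVP; between the two lies a gap of 3.1 kcal/mol, the trifluoromethoxy member being the lower.

Set against M06-2X/def2-TZVP, ωB97M-V/def2-TZVP moves the trifluoromethoxy member's barrier by -0.7 kcal/mol and the cyclobutyl member's by -0.6 kcal/mol; with its sign, as the cyclobutyl member's barrier less the trifluoromethoxy member's, the gap reads +3.0 kcal/mol and then +3.1 kcal/mol: a move of 0.1 kcal/mol.

Taking the counted pairs of the class together, 243 pairs of 139 reactions, a barrier's move has a median size of 0.2 kcal/mol, a gap's move one of 0.2 kcal/mol, and eight of ten gaps move by no more than 0.5 kcal/mol; taken over the 111 pairs whose gap is called at M06-2X/def2-TZVP: the same order at ωB97M-V/def2-TZVP in 102, the other order in none, too close to call in 9; the class's count takes in this pair too.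

For a further pair of this class, what the gap is at M06-2X/def2-TZVP serves as the estimate at ωB97M-V/def2-TZVP, and eight of ten stay within 0.5 kcal/mol of that; the barriers themselves move no further in this class: 0.2 kcal/mol in the median against 0.2 kcal/mol; these numbers leave aside how near either level comes to the truth.

This pair's own move of the gap, 0.1 kcal/mol, lies within the 0.5 kcal/mol that covers eight cases of ten; the trifluoromethoxy member has the lower barrier at M06-2X/def2-TZVP and at ωB97M-V/def2-TZVP alike: the order holds.

How often such an estimate holds was counted on some computed cases of the class; for further cases it may hold less often.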